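The methyl member: `C[C:2]#[N+:5][S-:6].C1C[C:3](=[O:9])C1>>C[C:2]1=[N:5][S:6][C:3]2(CCC2)[O:9]1`. The hydrogen member: `[CH:2]#[N+:5][S-:6].C1C[C:3](=[O:9])C1>>C1C[C:3]2(C1)[S:6][N:5]=[CH:2][O:9]2`. Each of the two reactions drawn here, read from left to right, is a 1,3-dipolar cycloaddition of a nitrile sulfide to a carbonyl group.

Same in both: the partner is cyclobutanone, a ketone in a four-membered ring. Its carbonyl carbon is C3, double-bonded to O9. The other molecule is a nitrile sulfide, a three-atom chain C2, N5, S6, with C2 triple-bonded to N5, a formal positive charge on N5 and a formal negative charge on S6. Two bonds form, C2-O9 and S6-C3, and no bond breaks outright: C2-N5 is drawn double in the product, and O9-C3 drops to a single bond. The one change sits on C2, directly on a reacting atom: the methyl member has a methyl group there, the hydrogen member a hydrogen. Each product is a spiro compound, a five-membered ring sharing one carbon with the four-membered ring. The shared carbon is C3, and the new ring runs C2, N5, S6, C3, O9.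

Either member's barrier starts from the separated molecules; all barriers here are electronic energies in the gas phase; each structure is the one optimised at B3LYP-D3(BJ)/def2-SVP, whatever the level of its energy; which barrier is the lower is said only for gaps over 1.0 kcal/mol. The methyl member's barrier stands at 8.4 kcal/mol and the hydrogen member's at 10.3 kcal/mol at M06-2X/def2-TZVP: the methyl member has the lower one, by 1.9 kcal/mol. At ωB97M-V/def2-TZVP the barrier is 6.4 kcal/mol for the methyl member and 9.0 kcal/mol for the hydrogen member: the two lie 2.6 kcal/mol apart, and the methyl member has the lower barrier. The change from M06-2X/def2-TZVP to ωB97M-V/def2-TZVP moves the methyl member's barrier by -2.0 kcal/mol and the hydrogen member's by -1.3 kcal/mol; the gap between the two, counted as the hydrogen member's barrier less the methyl member's, changes from +1.9 kcal/mol to +2.6 kcal/mol, by 0.7 kcal/mol. Over 31 counted pairs, made of 31 reactions of this class, a gap moves by 0.4 kcal/mol in the median where a barrier moves by 1.9 kcal/mol (sizes alone), and by 0.6 kcal/mol or less in eight pairs of ten; 25 of the pairs have a gap that is called at M06-2X/def2-TZVP: at ωB97M-V/def2-TZVP the order is kept in 25 of these, turned round in none and too close to call in none; this pair is among those counted. With a further pair of the class in view, the gap at M06-2X/def2-TZVP stands for the gap at ωB97M-V/def2-TZVP, give or take 0.6 kcal/mol in eight cases of ten; a barrier by itself moves by 1.9 kcal/mol in the median, at least twice as far as a gap (0.4 kcal/mol); the 0.6 kcal/mol comes from the spread of the gaps' moves and holds nothing of the error of either level. Worked on this pair: a move of 0.7 kcal/mol, beyond the 0.6 kcal/mol that eight of ten keep; and the order stands: the lower barrier is the methyl member's at M06-2X/def2-TZVP and at ωB97M-V/def2-TZVP.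

How often such an estimate holds was counted on some computed cases of the class; for further cases it may hold less often.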